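`C=[C:1](/[N:4]=[CH:8]\C)[NH:5]C`

Notes to self on the four-ring closure pair. What stays the same: both reactants carry a terminal methylene on C1, C1 is bonded to the imine nitrogen N4 and to the amine nitrogen N5, and N4 is doubly bonded to C8, which bears a methyl group. In both, N5-C8 forms, and that closes a ring of four atoms: C1, N4, C8, N5. As drawn, the product has a formal positive charge on N5 and a formal negative charge on the methylene carbon outside the ring. The hydrogen member is `C=[C:1](/[N:4]=[CH:8]\C)[NH:5]C>>[CH2-][C:1]1=[N:4][C@H:8](C)[N@@H+:5]1C` and the methyl member is `C=[C:1](/[N:4]=[CH:8]\C)[N:5](C)C>>[CH2-][C:1]1=[N:4][C@@H:8](C)[N+:5]1(C)C`.

What is changed: one group on N5. In `C=[C:1](/[N:4]=[CH:8]\C)[NH:5]C` N5 carries a hydrogen and a methyl group; in `C=C(/N=C\C)N(C)C` it carries two methyl groups. The change sits directly on an atom that gains a bond, the very atom that becomes the ammonium centre.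

Questions to keep open. What does the extra methyl group do to the height of the barrier? How long is the new bond at each saddle point? How is the charge spread over the two atoms that join? Where does the step end in energy?

Convention for the energies: barriers are counted from the minimum at the reactant end of the path; unless something else is named they are given in electronic energy, in the gas phase, at ωB97M-V/def2-TZVP//B3LYP-D3(BJ)/def2-SVP. For the barrier, the calculation gives that going from the hydrogen member to the methyl member lowers the barrier in electronic energy above the minimum at the reactant end of the path at ωB97M-V/def2-TZVP//B3LYP-D3(BJ)/def2-SVP in the gas phase by 4.9 kcal/mol, from 51.3 kcal/mol to 46.4 kcal/mol.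

Now the transition states, one feature at a time. In each member the reacting atoms form a ring of four atoms there. On the position along the path, the calculation finds that the transition state is late in both members. The group stands on N5. The bond to ask about is N5-C8, the only one drawn as new. By the optimised geometries, N5-C8 at the transition state of the hydrogen member, 1.87 Å, is shorter than that bond at the transition state of the methyl member, 1.91 Å.

Next the charges on the two ends of that bond. A word on definitions: by bond order is meant the Wiberg bond order in the IAO basis, by charge the IAO charge, at B3LYP-D3(BJ)/def2-SVP. Start with the substituted atom itself: the calculation gives that the charge on N5 at the transition state of the methyl member, -0.10 e, is more positive than that at the transition state of the hydrogen member, -0.24 e. Then its partner across the ring, which carries the same groups in both reactants: here the charge on C8 at the transition state of the hydrogen member, 0.19 e, and that at the transition state of the methyl member, 0.19 e, are about the same.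

Then the end point of the step, the charge-separated four-membered ring. According to the calculation, the reaction energy in electronic energy between the minima at the two ends of the path at ωB97M-V/def2-TZVP//B3LYP-D3(BJ)/def2-SVP in the gas phase for the methyl member, 36.4 kcal/mol, is lower than that for the hydrogen member, 42.8 kcal/mol.

Finally a check for later, the barriers at the level of the geometries themselves. For the parent the calculation gives a barrier of 52.6 kcal/mol in electronic energy above the minimum at the reactant end of the path at B3LYP-D3(BJ)/def2-SVP in the gas phase for the hydrogen member. For the other one it gives a barrier of 48.4 kcal/mol in electronic energy above the minimum at the reactant end of the path at B3LYP-D3(BJ)/def2-SVP in the gas phase for the methyl member.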